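What the forecaster had in front of it was limited: the structures, the bonds that change, the level, the medium and the question asked. It saw no number of the calculation, neither an energy nor a distance. The step as drawn is `COC(=O)[C:7](C)=[N+:3]=[N-:6].C[C:1]#[C:8]C1OCCO1>>COC(=O)[C@@:7]1(C)[N:3]=[N:6][C:8](C2OCCO2)=[C:1]1C`. The step drawn here, read from left to right, is a 1,3-dipolar cycloaddition of a diazo compound to an alkyne. Partner A is `COC(=O)[C:7](C)=[N+:3]=[N-:6]`, which bears N3, N6 and C7, and partner B is `C[C:1]#[C:8]C1OCCO1`, which bears C1 and C8.

C7 carries an ester group and a methyl group, and it is bonded to N3, which is bonded to the terminal nitrogen N6. In partner B, C1 carries a methyl group and C8 carries the dioxolane ring. Two bonds form, C7-C1 and N6-C8, and a ring of five atoms closes, made up of C7, N3, N6, C8 and C1. In the product C7 bears the ester group, the methyl group, N3 and C1, while N3 and N6 are joined by a double bond, as are C1 and C8.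

From these structures the forecaster reasoned that C7 was the nucleophilic end of the dipole and N6 the electrophilic end. It argued that the ester-bearing C7 was the dominant frontier orbital site. The forecaster mistakenly assumed that a forming carbon-carbon bond would be intrinsically shorter at the transition state than a forming nitrogen-carbon bond, though a carbon-carbon bond is intrinsically the longer of the two. It expected a definite distance for each forming bond, with C7-C1 the shorter and N6-C8 the longer. The forecaster reasoned that the ester should make the dipole less reactive than a bare diazoalkane. It judged that the alkyne was not activated and that the quaternary centre forming at C7 would add a cost. The forecaster inferred a figure for the barrier above the complex of the two partners from these points. The forecaster concluded that the transition state would be central, since the alkyne was unactivated and bond formation on the carbon side should be substantial.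

The question of height comes next. Unless something else is named, barriers are counted from the complex of the two partners and given in electronic energy, in the gas phase, at ωB97M-V/def2-TZVP//B3LYP-D3(BJ)/def2-SVP. The path has a single stage. For the climb to the transition state the calculation gives a 25.4 kcal/mol barrier at ωB97M-V/def2-TZVP//B3LYP-D3(BJ)/def2-SVP in the gas phase, in electronic energy, above the complex of the two partners. The blind forecast of 22.0 kcal/mol for the barrier in electronic energy above the complex of the two partners at ωB97M-V/def2-TZVP//B3LYP-D3(BJ)/def2-SVP in the gas phase proved 3.4 kcal/mol too low. Across the whole step, the calculation arrives at a reaction energy of -42.8 kcal/mol at ωB97M-V/def2-TZVP//B3LYP-D3(BJ)/def2-SVP in the gas phase, in electronic energy, between the minima at the two ends of the path.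

The saddle point itself carries a single imaginary frequency of 428i cm-1. Its geometry bears on the two forming bonds, taken one at a time. The optimised structure has C7-C1 measuring 2.31 Å at the transition state. The forecast of 2.20 Å for C7-C1 proved 0.11 Å too short, which counts as a hit. In the same structure the calculation has N6-C8 measuring 2.18 Å. The forecast of 2.50 Å for N6-C8 proved 0.32 Å too long. The ring of the product then has C7-C1 measuring 1.51 Å at the product end of the path and N6-C8 measuring 1.43 Å.

The electronic side of the saddle point comes next. Charges are IAO charges and bond orders are Wiberg bond orders in the IAO basis, at B3LYP-D3(BJ)/def2-SVP. Between the partners, partner A has given up 0.05 e of charge at the transition state, and partner B has taken up 0.05 e of charge at the transition state. Of the stretching of the two forming bonds in the imaginary mode, C7-C1 makes up 56%. Among the bonds already present, the transition state shows a C7-N3 bond order of 1.23 at the transition state, a C1-C8 bond order of 2.45 and an N3-N6 bond order of 2.28. The bond order of C7-C1 at the transition state, 0.27, and that of N6-C8, 0.30, are about the same. Set against the two ends of the path, C7-C1 stands at 28% of its change in bond order at the transition state, and N6-C8 stands at 27% of its change in bond order. On average the two forming bonds stand at 27% of their change in bond order. As to the look of the transition state, the blind forecast that the transition state would be central does not hold: this is an early transition state.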